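What has to be known first is what the drawing holds: `Fc1c(F)c(F)c([N:2]=[N+:9]=[N-:1])c(F)c1F.FC(F)[C:4]#[CH:5]>>Fc1c(F)c(F)c(-[n:2]2[n:9][n:1][c:4](C(F)F)[cH:5]2)c(F)c1F`. N2 bears the pentafluorophenyl ring, N9 is the middle atom of the azide chain, and N1 is its far end. C4 bears the difluoromethyl group, and C5 bears a hydrogen. N2-C5 forms and N1-C4 forms. The product holds a five-membered ring.

As drawn, from left to right, this step is a 1,3-dipolar cycloaddition of an azide to an alkyne.

What could the structures alone promise? The forecaster reasoned that both substituents would pull electron density. It reasoned that the pentafluorophenyl group would make the azide a poorer donor and that the difluoromethyl group would make the alkyne a better acceptor. The forecaster judged that neither direction would offer a strong pairing. It expected the cost of distorting two linear molecules to be the main contributor to the barrier. The forecaster expected only some relief from the substituents. It reasoned that a triple bond and two cumulated nitrogen pi bonds would be traded for two new bonds and a ring, and that this trade would release energy.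

How high is the saddle point? Before any number, its terms: the setting, unless another is named: electronic energy, ωB97M-V/def2-TZVP//B3LYP-D3(BJ)/def2-SVP, the gas phase, with a barrier measured from the separated molecules. On those terms the calculation gives a barrier of 16.6 kcal/mol at ωB97M-V/def2-TZVP//B3LYP-D3(BJ)/def2-SVP in the gas phase, in electronic energy, above the separated molecules. The blind forecast of 17.0 kcal/mol for the barrier in electronic energy above the separated molecules at ωB97M-V/def2-TZVP//B3LYP-D3(BJ)/def2-SVP in the gas phase was 0.4 kcal/mol too high, which counts as a hit.

But which energy is meant? Zero-point energy brings a barrier of 17.2 kcal/mol at ωB97M-V/def2-TZVP//B3LYP-D3(BJ)/def2-SVP in the gas phase, in electronic energy with zero-point energy, above the separated molecules. The enthalpy of activation is the difference in enthalpy between the saddle point and the separated molecules, with zero-point and thermal energy counted in. That quantity appears as a barrier of 17.0 kcal/mol at ωB97M-V/def2-TZVP//B3LYP-D3(BJ)/def2-SVP in the gas phase, in enthalpy, above the separated molecules. Free energy comes next, with a barrier of 28.8 kcal/mol at ωB97M-V/def2-TZVP//B3LYP-D3(BJ)/def2-SVP in the gas phase, in free energy (harmonic, 1 atm), above the separated molecules. The standard state is a further choice, and it yields a barrier of 26.9 kcal/mol at ωB97M-V/def2-TZVP//B3LYP-D3(BJ)/def2-SVP in the gas phase, in free energy (harmonic, 1 M), above the separated molecules. Treating the low modes apart yields a barrier of 30.5 kcal/mol at ωB97M-V/def2-TZVP//B3LYP-D3(BJ)/def2-SVP in the gas phase, in free energy (low modes after Grimme, 1 atm), above the separated molecules. Both choices at once yield a barrier of 28.6 kcal/mol at ωB97M-V/def2-TZVP//B3LYP-D3(BJ)/def2-SVP in the gas phase, in free energy (low modes after Grimme, 1 M), above the separated molecules.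

And what if the structures stay while the method changes? One set of structures, the saddle point and the minima on both sides as optimised at B3LYP-D3(BJ)/def2-SVP, gives a barrier in electronic energy above the separated molecules in the gas phase of 10.8 kcal/mol at B3LYP-D3(BJ)/def2-SVP, 14.6 kcal/mol at B3LYP/6-31G(d), 14.6 kcal/mol at B3LYP-D3(BJ)/def2-TZVP, 19.0 kcal/mol at ωB97X-D/def2-TZVP and 16.6 kcal/mol at ωB97M-V/def2-TZVP. Each step away from the geometry's own level can be asked about in turn. Going from B3LYP-D3(BJ)/def2-SVP to B3LYP/6-31G(d)//B3LYP-D3(BJ)/def2-SVP, in electronic energy in the gas phase, raises the barrier, counted from the separated molecules, by 3.8 kcal/mol. Going from B3LYP-D3(BJ)/def2-SVP to B3LYP-D3(BJ)/def2-TZVP//B3LYP-D3(BJ)/def2-SVP, in electronic energy in the gas phase, raises the barrier, counted from the separated molecules, by 3.8 kcal/mol. Going from B3LYP-D3(BJ)/def2-SVP to ωB97X-D/def2-TZVP//B3LYP-D3(BJ)/def2-SVP, in electronic energy in the gas phase, raises the barrier, counted from the separated molecules, by 8.2 kcal/mol.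

Where does the step lead? The path has a -71.0 kcal/mol reaction energy at ωB97M-V/def2-TZVP//B3LYP-D3(BJ)/def2-SVP in the gas phase, in electronic energy, between the minima at the two ends of the path. It also has a -68.6 kcal/mol reaction energy at B3LYP-D3(BJ)/def2-SVP in the gas phase, in electronic energy, between the minima at the two ends of the path. The step shows a -74.4 kcal/mol reaction energy at ωB97M-V/def2-TZVP//B3LYP-D3(BJ)/def2-SVP in the gas phase, in electronic energy, between the separate, relaxed molecules of the two sides. The blind forecast of -55.0 kcal/mol for the reaction energy in electronic energy between the separate, relaxed molecules of the two sides at ωB97M-V/def2-TZVP//B3LYP-D3(BJ)/def2-SVP in the gas phase was 19.4 kcal/mol too high.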